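`CO[C:8]1=[C:7](COC(C)=O)[CH2:9][S:2](=O)(=O)[CH2:3]1>>CO[C:8]([C:7](COC(C)=O)=[CH2:9])=[CH2:3].O=[S:2]=O`

`CO[C:8]1=[C:7](OC(C)C)[CH2:9][S:2](=O)(=O)[CH2:3]1>>CO[C:8]([C:7](OC(C)C)=[CH2:9])=[CH2:3].O=[S:2]=O`

As drawn, from left to right, either reaction is a cheletropic loss of sulfur dioxide from a 3-sulfolene to a diene.

Both reactants contain the same five-membered ring, a cyclic sulfone with a methoxy group on one alkene carbon. S2 carries two oxo oxygens and stands between the methylene carbons C3 and C9; C3 is bonded to C8, C9 to C7, and the ring double bond joins C7 and C8, with the methoxy group on C8. In both reactions C9-S2 and C3-S2 break, and no two atoms that are unbonded in the reactant become bonded. C9-C7 rises to a double bond, C8-C3 rises to a double bond, and C7-C8 drops to a single bond. The products are sulfur dioxide, which holds S2 and its two oxygens, and an open-chain diene whose carbon chain runs C3, C8, C7, C9, with C3 and C9 as its methylene ends. The one group that changes sits on C7. In the acetoxymethyl member it is an acetoxymethyl group, attached through its methylene carbon; in the isopropoxy member it is an isopropoxy group, attached through its oxygen. C7 keeps its three neighbours, and it stands next to C9, whose bond to S2 breaks.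

For either member a barrier is the height above the reactant at its lowest located minimum; the energies at both levels rest on the geometries optimised at B3LYP-D3(BJ)/def2-SVP; at 1.0 kcal/mol or less a gap counts as too close to call; every barrier below is an electronic energy in the gas phase.

For the acetoxymethyl member the barrier at B3LYP-D3(BJ)/def2-SVP is 15.0 kcal/mol, for the isopropoxy member it is 18.1 kcal/mol, a gap of 3.1 kcal/mol with the acetoxymethyl member as the lower.

At B3LYP-D3(BJ)/def2-TZVP one finds a barrier of 21.9 kcal/mol for the acetoxymethyl member and of 23.6 kcal/mol for the isopropoxy member: the acetoxymethyl member has the lower one, by 1.7 kcal/mol.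

With the change of level the acetoxymethyl member's barrier moves by +6.9 kcal/mol and the isopropoxy member's by +5.5 kcal/mol; the gap between the two, counted as the isopropoxy member's barrier less the acetoxymethyl member's, changes from +3.1 kcal/mol to +1.7 kcal/mol, by 1.4 kcal/mol.

With 397 pairs of 293 reactions of this class counted, a gap moves by 0.5 kcal/mol in the median where a barrier moves by 5.1 kcal/mol (sizes alone), and by 1.2 kcal/mol or less in eight pairs of ten; where the gap is called at B3LYP-D3(BJ)/def2-SVP, in 225 pairs, the order holds at B3LYP-D3(BJ)/def2-TZVP in 183, turns in none and is too close to call in 42; the count holds this pair too.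

When a further pair of the class is taken up, the gap at B3LYP-D3(BJ)/def2-TZVP is usually found within 1.2 kcal/mol of the gap at B3LYP-D3(BJ)/def2-SVP; against a gap's 0.5 kcal/mol, a barrier's own median move is 5.1 kcal/mol: twice as much or more; how true either level is lies outside these numbers.

Here the gap moves by 1.4 kcal/mol and so lies beyond the 1.2 kcal/mol that eight of ten keep; the order of the two holds, with the acetoxymethyl member the lower at B3LYP-D3(BJ)/def2-SVP as at B3LYP-D3(BJ)/def2-TZVP.

How often such an estimate holds was counted on some computed cases of the class; for further cases it may hold less often.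

Outside that comparison, on the same geometries, the more reliable ωB97M-V/def2-TZVP gives barriers of 29.6 kcal/mol for the acetoxymethyl member and 32.4 kcal/mol for the isopropoxy member.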